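The ring of atoms in which the bonds change can be traced in the reaction as drawn: `[N-:2]=[N+:4]=[O:3].CC(C)C[CH:1]=[CH2:5]>>CC(C)C[C@H:1]1[O:3][N:4]=[N:2][CH2:5]1`. As drawn, from left to right, this step is a 1,3-dipolar cycloaddition of nitrous oxide to an alkene. On the left stands nitrous oxide, `[N-:2]=[N+:4]=[O:3]`, a chain of three atoms, with the central N4 carrying the formal plus charge and the end atom N2 the formal minus charge. Beside it stands the terminal alkene `[CH2:5]=[CH:1]CC(C)C`, whose double bond C1-C5 joins C1, bearing an isobutyl group and one hydrogen, to the methylene end C5. On the right stands one neutral molecule, the five-membered ring `CC(C)C[C@@H:1]1[CH2:5][N:2]=[N:4][O:3]1`. Two bonds are new there: O3-C1 forms between the oxygen end of the chain and the substituted alkene carbon, and N2-C5 forms between the nitrogen end and the methylene end. O3-N4 drops to a single bond, and C1-C5 drops to a single bond. No drawn bond is lost outright. The formal charges on N2 and N4 are gone in the product. C1 is a stereocentre in the product, drawn as a single mirror form. Throughout this class two molecules become one; both reaction energies are taken between the separate, relaxed molecules of the two sides, the reactant side's energy being taken off the product side's; geometries, harmonic frequencies and energies are all computed at B3LYP-D3(BJ)/def2-SVP in the gas phase. A correction of +3.4 kcal/mol leads from this step's reaction energy of -9.2 kcal/mol in electronic energy to -5.8 kcal/mol with zero-point energy. Every vibration keeps some energy even at absolute zero, its zero-point energy; where two molecules join, part of their translation and rotation turns into new vibrations, which add to the product side's zero-point energy. Leaving the class aside and counting all 22,029 computed steps in which two molecules become one, none larger than 28 non-hydrogen atoms, +4.5 kcal/mol is the median correction, and from +3.4 kcal/mol to +5.6 kcal/mol lie four in five; a step of an unknown class can go by this: add 4.5 kcal/mol to its electronic reaction energy, give or take 1.1 kcal/mol. That count is mostly of cycloadditions, though, and a whole class of any kind can lie outside its margin. For the 152 steps counted in this class alone the correction has a median of +3.0 kcal/mol and spans +2.5 kcal/mol to +3.4 kcal/mol in four cases of five; this step's own correction lies at the upper end of that range. With the class known, add 3.0 kcal/mol to a further step's electronic reaction energy to get the one with zero-point energy, with a margin of 0.5 kcal/mol, that range's farthest reach from its median; what the margin covers is the correction's spread, not the error of a reaction energy. Worked on this step, the rule by the count of molecules gives -4.7 kcal/mol; computed: -5.8 kcal/mol; 1.1 kcal/mol apart, inside the count's margin of 1.1 kcal/mol. By the class's median, -9.2 kcal/mol plus 3.0 kcal/mol, the estimate for this step is -6.2 kcal/mol: a gap of 0.4 kcal/mol to the computed -5.8 kcal/mol, inside the class's margin of 0.5 kcal/mol; of the two the class's rule lands nearer.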